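`CC(=O)[N:3]1[CH2:6][CH:7]=[C:9]1C(C)(C)C`

N3-C6 is the one bond that has to break, and we put the whole reaction on the board so that we can keep it in view: `CC(=O)[N:3]1[CH2:6][CH:7]=[C:9]1C(C)(C)C>>CC(=O)/[N:3]=[C:9](\C(C)(C)C)[CH:7]=[CH2:6]`. As drawn, from left to right, this step is a ring opening of N-acyl-2-azetines to N-acyl-1-azadienes. Let us read the left side slowly. We have a four-membered ring made of N3, C6, C7 and C9, with the acetyl group on N3 and the tert-butyl group on C9. C6 is a methylene carbon, C7 carries one hydrogen, and C7 and C9 share the ring's double bond.

Now the right side. The ring is gone, and N3 and C6 are no longer bonded to each other. C9 still carries the tert-butyl group, N3 still carries the acetyl group, and C6 has become the methylene end of a vinyl group on C9. We compare the two drawings bond by bond. N3-C9 rises to a double bond. C7-C6 rises to a double bond. C9-C7 drops to a single bond. Nothing in the drawing tells us how high the path goes or where along it the bonds change, so we ask the calculation.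

We fix what the numbers mean at the outset. Unless something else is named, an energy here is an electronic energy at B3LYP-D3(BJ)/def2-SVP in the gas phase and a barrier is counted from the minimum at the reactant end of the path. Bond orders are Wiberg bond orders in the IAO basis.

We put a finger on N3-C6 and move along the path from the reactant end. 28% into the stretch of the path in which the bonds change, the electronic energy at B3LYP-D3(BJ)/def2-SVP in the gas phase stands at 26.9 kcal/mol above the minimum at the reactant end of the path; N3-C6 is 1.83 Å long (bond order 0.83).

Where does the transition state lie? The transition state lies at 57% of the stretch of the path in which the bonds change. How far has N3-C6 travelled in its own change at that place? Early or late is judged here by the bond order: the breaking bond has come 48% of its way at the transition state (early under 40%, late over 60%), which makes it central; the place on the way, in per cent of the stretch, is a second measure. And at what place on the path does N3-C6 reach the midpoint of its change? N3-C6 has made half of its change by 58% of the stretch of the path in which the bonds change.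

How high does the path go? The calculation gives a barrier of 37.2 kcal/mol at B3LYP-D3(BJ)/def2-SVP in the gas phase, in electronic energy, above the minimum at the reactant end of the path, and beside it stands a barrier of 40.2 kcal/mol at ωB97M-V/def2-TZVP//B3LYP-D3(BJ)/def2-SVP in the gas phase, in electronic energy, above the minimum at the reactant end of the path.

We look once more at N3-C6, now at the top of the path. 57% into the stretch of the path in which the bonds change, the electronic energy at B3LYP-D3(BJ)/def2-SVP in the gas phase stands at 37.2 kcal/mol above the minimum at the reactant end of the path; N3-C6 is 2.06 Å long (bond order 0.54).

From the point at 57% of that stretch the energy has 41.1 kcal/mol yet to fall to the minimum at the product end of the path. The calculation gives a -3.9 kcal/mol reaction energy at B3LYP-D3(BJ)/def2-SVP in the gas phase, in electronic energy, between the minima at the two ends of the path.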